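`[CH2:5]=[O+:2][O-:9].c1ccc(C[CH:4]=[CH2:7])cc1>>c1ccc(C[CH:4]2[CH2:5][O:2][O:9][CH2:7]2)cc1`

`[CH2:5]=[O+:2][O-:9].CC(C)(C)[CH:4]=[CH2:7]>>CC(C)(C)[CH:4]1[CH2:5][O:2][O:9][CH2:7]1`

The pair shown is made of two reactions of a single class: from left to right as drawn, a 1,3-dipolar cycloaddition of a carbonyl oxide to an alkene each time.

The single change between the two drawings is the group on C4: a benzyl group in the benzyl member, a tert-butyl group in the tert-butyl member. On the left-hand side of each reaction stand two separate molecules. One is the same carbonyl oxide in both, a chain of C5, O2 and O9 with a double bond between C5 and O2, a formal plus charge on O2 and a formal minus charge on O9. The other is the alkene, with its double bond between C4 and C7 and a methylene end at C7. On the right-hand side stands one molecule, a five-membered ring of C4, C5, O2, O9 and C7. That ring has two new bonds: C5-C4 forms, and O9-C7 forms. C5-O2 drops to a single bond, C4-C7 drops to a single bond, and the formal charges on O2 and O9 are gone. The changed group sits directly on C4 on both sides of both reactions, so it stands on an atom whose bonds change. In the tert-butyl member, C4 carries a carbon bearing three methyl groups. In the benzyl member, C4 carries a methylene carbon, and the phenyl ring stands on that carbon, one atom away from C4.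

Only the level changes; the reaction energies stay electronic and in the gas phase; reactants and products keep the structures optimised at B3LYP-D3(BJ)/def2-SVP, at whichever level their energy is computed; which member has the lower, that is the more negative, reaction energy is said only for differences above 1.0 kcal/mol; one definition serves both members: right-hand side less left-hand side, taken between the separate, relaxed molecules of the two sides.

For the reaction energy at B3LYP/def2-SVP the calculation returns -63.3 kcal/mol for the benzyl member and -61.1 kcal/mol for the tert-butyl member; the benzyl member's reaction energy is the lower of the two, by 2.2 kcal/mol.

Taken at B3LYP-D3(BJ)/def2-SVP, the reaction energy is -67.5 kcal/mol in the benzyl member's case and -66.7 kcal/mol in the tert-butyl member's, 0.8 kcal/mol from each other: no lower member is named.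

On paper, the tert-butyl member's reaction forwards and the benzyl member's backwards add up to an exchange, whose energy is the tert-butyl member's reaction energy less the benzyl member's.

The benzyl member's reaction energy shifts by -4.2 kcal/mol between B3LYP/def2-SVP and B3LYP-D3(BJ)/def2-SVP; the tert-butyl member's shifts by -5.6 kcal/mol; the difference between the two changes by 1.4 kcal/mol, from +2.2 kcal/mol to +0.8 kcal/mol.

Within the class (196 counted pairs from 175 reactions), a reaction energy shifts by 5.0 kcal/mol in the median, a difference by 0.3 kcal/mol (sizes only); eight in ten differences change by 0.7 kcal/mol at most; of 127 pairs with a lower member at B3LYP/def2-SVP, that member is still the lower at B3LYP-D3(BJ)/def2-SVP in 123, the other one in none, and the call is too close in 4; this pair was itself counted.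

Looking ahead to the next pair of this class, the difference at B3LYP-D3(BJ)/def2-SVP can be put equal to the one at B3LYP/def2-SVP, a rule that is off by 0.7 kcal/mol or less eight times out of ten; the ranking is kept in 123 of 127 ranked pairs; the 0.3 kcal/mol of a difference compares with 5.0 kcal/mol for a reaction energy on its own: at least double; what is measured is the change of level, not the error of either level.

Carried over unchanged, this pair's difference would be off by 1.4 kcal/mol, outside the 0.7 kcal/mol allowed; the benzyl member lies lower at B3LYP/def2-SVP, while at B3LYP-D3(BJ)/def2-SVP no lower member can be named.

How often such an estimate holds was counted on some computed cases of the class; for further cases it may hold less often.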